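The question: how high is the barrier of the step `CCC[c:5]1[cH:11]cc[c:3]([O:8][CH2:6][CH:9]=[CH2:2])[cH:4]1>>CCC[C:5]1=[CH:11]C=C[C:3](=[O:8])[C@H:4]1[CH2:2][CH:9]=[CH2:6]`, and which number is meant by that word?

In the ether, O8 sits on the ring carbon C3 and carries the allyl chain through its methylene end C6, which runs on through C9 to the terminal C2. C4 is the ring carbon between C3 and C5, it bears a hydrogen, and C5 bears the propyl group. As drawn, C4-C2 forms and O8-C6 breaks. C3-O8, C6-C9 and C11-C5 each rise to a double bond, while C4-C3, C9-C2 and C5-C4 each drop to a single bond. In the product, C3 is a carbonyl carbon and C4 holds a hydrogen and the allyl chain, attached through C2.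

The step drawn here, read from left to right, is a Claisen-type [3,3]-sigmatropic rearrangement of an allyl vinyl or allyl aryl ether, sulfide or amine.

The saddle point in question is a boat: its six ring atoms lie roughly as in the boat form of cyclohexane. The forecaster reasoned that the boat should stand above a chair arrangement in energy. The forecaster expected a further cost from the propyl chain on C5 beside the incoming allyl group. The forecaster thought that the carbonyl at C3 would only partly repay the lost benzene ring and that the dienone would sit above the ether.

To put numbers on this, unless the sentence names something else, read every energy as electronic energy at ωB97M-V/def2-TZVP on geometries from B3LYP-D3(BJ)/def2-SVP in the gas phase and every barrier as measured from the reactant at its lowest located minimum. The calculation gives a 44.1 kcal/mol barrier at ωB97M-V/def2-TZVP//B3LYP-D3(BJ)/def2-SVP in the gas phase, in electronic energy, above the reactant at its lowest located minimum. The blind forecast of 37.0 kcal/mol for the barrier in electronic energy above the reactant at its lowest located minimum at ωB97M-V/def2-TZVP//B3LYP-D3(BJ)/def2-SVP in the gas phase proved 7.1 kcal/mol too low.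

That figure is the bare electronic one. Zero-point energy is the vibrational energy that a molecule keeps even in its lowest vibrational state. Next in line comes a 42.5 kcal/mol barrier at ωB97M-V/def2-TZVP//B3LYP-D3(BJ)/def2-SVP in the gas phase, in electronic energy with zero-point energy, above the reactant at its lowest located minimum. Enthalpy brings a 42.2 kcal/mol barrier at ωB97M-V/def2-TZVP//B3LYP-D3(BJ)/def2-SVP in the gas phase, in enthalpy, above the reactant at its lowest located minimum. The step to free energy gives a 43.5 kcal/mol barrier at ωB97M-V/def2-TZVP//B3LYP-D3(BJ)/def2-SVP in the gas phase, in free energy (harmonic, 1 atm), above the reactant at its lowest located minimum. A different treatment of the low modes gives a 43.1 kcal/mol barrier at ωB97M-V/def2-TZVP//B3LYP-D3(BJ)/def2-SVP in the gas phase, in free energy (low modes after Grimme, 1 atm), above the reactant at its lowest located minimum. The change of standard state gives a 43.1 kcal/mol barrier at ωB97M-V/def2-TZVP//B3LYP-D3(BJ)/def2-SVP in the gas phase, in free energy (low modes after Grimme, 1 M), above the reactant at its lowest located minimum, and its harmonic counterpart is a 43.5 kcal/mol barrier at ωB97M-V/def2-TZVP//B3LYP-D3(BJ)/def2-SVP in the gas phase, in free energy (harmonic, 1 M), above the reactant at its lowest located minimum.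

Turning to the level of theory, the barrier in electronic energy above the reactant at its lowest located minimum in the gas phase, always with the saddle point and the minima on both sides as optimised at B3LYP-D3(BJ)/def2-SVP, comes to 37.1 kcal/mol at B3LYP-D3(BJ)/def2-SVP, 35.0 kcal/mol at B3LYP-D3(BJ)/def2-TZVP, 44.0 kcal/mol at M06-2X/6-311+G(d,p), 45.8 kcal/mol at M06-2X/def2-TZVP and 44.1 kcal/mol at ωB97M-V/def2-TZVP. With B3LYP-D3(BJ)/def2-SVP as the reference, B3LYP-D3(BJ)/def2-TZVP//B3LYP-D3(BJ)/def2-SVP gives a barrier, counted from the reactant at its lowest located minimum, that is 2.1 kcal/mol lower, in electronic energy in the gas phase. With B3LYP-D3(BJ)/def2-SVP as the reference, M06-2X/6-311+G(d,p)//B3LYP-D3(BJ)/def2-SVP gives a barrier, counted from the reactant at its lowest located minimum, that is 6.9 kcal/mol higher, in electronic energy in the gas phase. With B3LYP-D3(BJ)/def2-SVP as the reference, M06-2X/def2-TZVP//B3LYP-D3(BJ)/def2-SVP gives a barrier, counted from the reactant at its lowest located minimum, that is 8.7 kcal/mol higher, in electronic energy in the gas phase.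

The step leads to the dienone. The path ends with a 10.5 kcal/mol reaction energy at B3LYP-D3(BJ)/def2-SVP in the gas phase, in electronic energy, between the minima at the two ends of the path. The same path carries a 9.1 kcal/mol reaction energy at ωB97M-V/def2-TZVP//B3LYP-D3(BJ)/def2-SVP in the gas phase, in electronic energy, between the minima at the two ends of the path. The step also has a 9.3 kcal/mol reaction energy at ωB97M-V/def2-TZVP//B3LYP-D3(BJ)/def2-SVP in the gas phase, in electronic energy, between the reactant and the product, each at its lowest located minimum. The blind forecast of 6.0 kcal/mol for the reaction energy in electronic energy between the reactant and the product, each at its lowest located minimum at ωB97M-V/def2-TZVP//B3LYP-D3(BJ)/def2-SVP in the gas phase proved 3.3 kcal/mol too low.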